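Notes to self on a pair of isocyanide-to-nitrile shifts. Reading the structures as drawn: in `[H]/N=C/[C:6](=C)[N+:4]#[C-:2]` the isocyanide group hangs on C6 through N4, with C2 as the terminal carbon carrying the formal negative charge and N4 the formal positive one. C6 is also one end of a carbon-carbon double bond to a methylene group, and its remaining substituent is the iminomethyl (trans) group. In `C=[C:6](C(C)=O)[N+:4]#[C-:2]` everything is the same except that this substituent is an acetyl group. The change sits directly on C6, an atom that takes part in both changing bonds. Between reactant and product C6-N4 breaks and C6-C2 forms, as in `[H]/N=C/[C:6](=C)[N+:4]#[C-:2]>>[H]/N=C/[C:6](=C)[C:2]#[N:4]`. The three reacting atoms make a three-membered ring at the saddle point. The product is one molecule, `[H]/N=C/C(=C)C#N` or `C=C(C#N)C(C)=O`.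

What would one guess from the drawings alone? The forecaster pictured C6 as carrying some excess electron density at the transition state, since it thought of C6 as handed from a positive nitrogen to a carbanion-like carbon. The forecaster reasoned that a substituent able to take up density from the vinyl system should stabilise that arrangement. In the forecaster's view the acetyl group would be the stronger acceptor, and it mistakenly thought the nitrogen lone pair of the iminomethyl group would partly push back, though that pair lies in the plane of the group and cannot donate into the π system. The forecaster judged both groups planar and conjugated, so it expected the electronic effect to be the only lever. The acetyl member was expected to have the lower barrier, with only a small gap between the two.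

Conventions before any energy: what follows is electronic energy at B3LYP-D3/TZVP in the gas phase wherever nothing else is named, with each barrier counted from the reactant as the data set optimised it on its own. The energies are the RGD1 data set's own, at B3LYP-D3/TZVP; the set assigned each saddle point to its reaction with a trained classifier and reports no path followed from any of them at a DFT level; bond orders and charges are ours, at B3LYP-D3(BJ)/def2-SVP on the data set's geometries.

Now the barriers. The calculation gives the following for the pair: the barrier in electronic energy at B3LYP-D3/TZVP in the gas phase (above the reactant as the data set optimised it on its own) of the acetyl member lies 1.5 kcal/mol below that of the iminomethyl (trans) member. On which member comes out where: the blind forecast that the acetyl member would have the lower barrier holds: the barrier in electronic energy at B3LYP-D3/TZVP in the gas phase (above the reactant as the data set optimised it on its own) for the acetyl member, 39.1 kcal/mol, is lower than that for the iminomethyl (trans) member, 40.6 kcal/mol. On the size of the gap: the blind forecast of 1.5 kcal/mol for the gap by which the acetyl member would lie below the other, both barriers taken in electronic energy at B3LYP-D3/TZVP in the gas phase (above the reactant as the data set optimised it on its own), came out exactly right, which counts as a hit.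

Next, the two saddle points side by side. A note on definitions: the charges are IAO charges and the bond orders are of Wiberg's kind, in the IAO basis, at B3LYP-D3(BJ)/def2-SVP on the data set's geometries. The group that was changed stands on C6. The two bonds to ask about are C6-N4 and C6-C2, along with the charges on the ring atoms. According to the calculation, the two members are about the same in the C6-C2 distance, the C6-N4 distance, the charge on C2 and the charge on N4, all at the transition state. On position, the transition state is central in both members. The atom that carries the varied group is where the calculation finds a difference: the charge on C6 at the transition state of the iminomethyl (trans) member, 0.10 e, is more positive than that at the transition state of the acetyl member, 0.06 e. Both charges are positive, so, judged by net charge, the forecaster's guess of excess electron density on C6 does not hold.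

Finally the product side, where the calculation finds that the reaction energy in electronic energy at B3LYP-D3/TZVP in the gas phase (between the molecules of the two sides, each as the data set optimised it on its own) for the iminomethyl (trans) member, -20.1 kcal/mol, and that for the acetyl member, -21.0 kcal/mol, are about the same.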